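`COC(=O)[C:6]1=[C:2](C(F)(F)F)[N:10](C)[C:9](=[O:5])[C:7]1=O>>COC(=O)[C:6](/[C:2](C(F)(F)F)=[N:10]/C)=[C:7]=O.[C-:9]#[O+:5]`

`COC(=O)[C:6]1=[C:2](F)[N:10](C)[C:9](=[O:5])[C:7]1=[O:4]>>COC(=O)[C:6](/[C:2](F)=[N:10]/C)=[C:7]=[O:4].[C-:9]#[O+:5]`

Read from left to right, both reactions drawn here are of one class: each is a loss of carbon monoxide from a pyrrole-2,3-dione to an imidoylketene.

Both the trifluoromethyl member and the fluoro member start from the same skeleton, a five-membered ring of four carbon atoms and one nitrogen atom. Going round the ring, C6 carries a methyl ester group and is double-bonded to C2; C2 is bonded to N10, which carries a methyl group; N10 is bonded to C9, a carbonyl carbon with O5 as its oxygen; C9 is bonded to C7, a second carbonyl carbon, and C7 closes the ring to C6. Two bonds break, N10-C9 and C9-C7, and no bond forms. These two breaks release C9 with O5, and C9-O5 rises to a triple bond in carbon monoxide, one of the two products of each member. In the remaining chain, N10-C2 rises to a double bond, C6-C2 drops to a single bond, and C7-C6 rises to a double bond. The other product is the open-chain imidoylketene: C7 is the central carbon of the ketene unit, C6 carries the ester group, and N10 keeps its methyl group. The one group that differs stands on C2: a trifluoromethyl group in the trifluoromethyl member, a fluorine atom in the fluoro member. C2 is directly bonded to N10, an end of the breaking bond N10-C9, and stays in the open-chain product with this group attached.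

Every barrier below is computed at B3LYP-D3(BJ)/def2-SVP in the gas phase; a gap is called only where it is larger than 1.0 kcal/mol; either member's barrier starts from the reactant at its lowest located minimum; no structure is optimised anew for the other kind of energy: geometries and harmonic frequencies are those of B3LYP-D3(BJ)/def2-SVP; 298.15 K and 1 atm, ideal gas, are the conditions of the free energies.

In electronic energy the barrier is 43.3 kcal/mol for the trifluoromethyl member and 38.6 kcal/mol for the fluoro member: the two lie 4.7 kcal/mol apart, and the fluoro member has the lower barrier.

In free energy one finds a barrier of 39.3 kcal/mol for the trifluoromethyl member and of 34.0 kcal/mol for the fluoro member: the fluoro member has the lower barrier, by 5.3 kcal/mol.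

Going from electronic energy to free energy, the barrier of the trifluoromethyl member moves by -4.0 kcal/mol, that of the fluoro member by -4.6 kcal/mol; taken as the fluoro member's barrier less the trifluoromethyl member's, the gap is -4.7 kcal/mol in electronic energy and -5.3 kcal/mol in free energy, a move of 0.6 kcal/mol.

Over 218 counted pairs, made of 155 reactions of this class, the sizes of the moves have these medians: 4.6 kcal/mol for a barrier, 0.3 kcal/mol for a gap; for eight of ten gaps the move is 0.7 kcal/mol or less; 152 of the pairs have a gap that is called in electronic energy: in free energy the order is kept in 146 of these, turned round in none and too close to call in 6; the count takes in this pair too.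

Turning to a further pair of the class, the gap in free energy is usually found within 0.7 kcal/mol of the gap in electronic energy; against a gap's 0.3 kcal/mol, a barrier's own median move is 4.6 kcal/mol: twice as much or more; the 0.7 kcal/mol comes from the spread of the gaps' moves and says nothing of the error of the harmonic treatment.

With 0.6 kcal/mol, the move of this pair's gap lies within the allowance of 0.7 kcal/mol; and the order stands: the lower barrier is the fluoro member's in electronic energy and in free energy.

How often such an estimate holds was counted on some computed cases of the class; for further cases it may hold less often.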